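How high is the barrier of the step `CCC[CH2:8][OH:7].C1CC[C:9](=[O:4])C1>>CCC[CH:8]=[O:7].C1CC[CH:9]([OH:4])C1`, and what does its transition state look like?

The forecaster thought that H8 would move from C8 to C9 as a hydride, while H7 would move from O7 to O4 as a proton. The step drawn here, read from left to right, is an uncatalysed transfer of two hydrogens from an alcohol to a carbonyl group. Partner A is `CCC[CH2:8][OH:7]`, which bears H8, H7, O7 and C8, and partner B is `[O:4]=[C:9]1CCCC1`, which bears O4 and C9. On the left, C8 holds H8, O7 and a propyl chain, and O7 holds H7. C9 is the carbonyl carbon of a ring of five carbons, and O4 is its oxygen. The right side of the arrow shows `CCC[CH:8]=[O:7]` and `[OH:4][CH:9]1CCCC1`. Two bonds break, H8-C8 and O7-H7, and two form, H8-C9 and H7-O4. C8-O7 rises to a double bond, and C9-O4 drops to a single bond.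

The forecaster reasoned that with neither metal nor acid present nothing would polarise the carbonyl group or organise the reacting atoms. It reasoned that the hydride would have to pass between two carbons that would both be poor at stabilising charge. The propyl chain on C8 was thought to be only weakly donating, and the forecaster judged the ring on C9 to give an ordinary ketone with no activating group. The forecaster concluded that the barrier should lie in the range of concerted carbon-to-carbon hydride transfers through a neutral cyclic array. The forecaster judged the step to be close to neutral in energy, and it concluded that the transition state should sit near the middle of the path. A hydride shared between two carbons at the midpoint should have both carbon-hydrogen distances stretched well beyond a normal bond. The forecaster expected the proton transfer between the oxygens to be easier and to trail slightly behind the hydride motion, and it judged that O7-H7 should be only moderately stretched.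

The calculation takes up the geometry one hydrogen at a time. Partner A starts with H8-C8 at 1.11 Å at the reactant end of the path. The optimised structure has H8-C8 at 1.33 Å at the transition state and H8-C9 at 1.34 Å. Concerning the bond from H8 to C9, the forecast of 1.42 Å for H8-C9 proved 0.08 Å too long, which counts as a hit. The product side closes with H8-C9 at 1.11 Å at the product end of the path.

The hydroxyl hydrogen comes next. Partner A begins with O7-H7 at 0.98 Å at the reactant end of the path. The computed structure carries H7-O4 at 1.17 Å at the transition state and O7-H7 at 1.22 Å. The forecast of 1.15 Å for O7-H7 proved 0.07 Å too short, which counts as a hit. The product side closes with H7-O4 at 0.97 Å at the product end of the path.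

The next question concerns the look of the transition state. The bond orders are of Wiberg's kind, in the IAO basis and the charges are IAO charges, at B3LYP-D3(BJ)/def2-SVP. The bond order of H8-C9 at the transition state, 0.45, and that of H7-O4, 0.46, are about the same. The bond order of H8-C8 at the transition state, 0.47, is larger than that of O7-H7, 0.41. Between the heavy atoms the structure has a C8-O7 bond order of 1.32 at the transition state and a C9-O4 bond order of 1.29. H8-C9 stands at 49% of its change in bond order, and H8-C8 stands at 50% of its change in bond order. H7-O4 stands at 54% of its change in bond order, and O7-H7 stands at 54% of its change in bond order. On average the four forming and breaking bonds stand at 52% of their change in bond order. The four bonds also share a synchronicity of 0.97 at the transition state. As for the position of the transition state on the path, the blind forecast that the transition state would be central holds: the saddle point is central. Along the path the bonds change in one stage.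

The charges go atom by atom, each at both points of the path. The carbon of partner A holds a charge of -0.01 e on C8 at the reactant end of the path and a charge of 0.15 e on C8 at the transition state. The carbonyl carbon of partner B holds a charge of 0.39 e on C9 at the reactant end of the path and a charge of 0.27 e on C9 at the transition state. The hydrogen passing between those carbons carries a charge of 0.08 e on H8 at the reactant end of the path and a charge of 0.08 e on H8 at the transition state.

The energy of the step remains. Unless the sentence names something else, read every energy as electronic energy at ωB97M-V/def2-TZVP on geometries from B3LYP-D3(BJ)/def2-SVP in the gas phase and every barrier as measured from the separated molecules. The separated partners have frontier orbitals to compare. Partner A offers the HOMO of partner A at -7.2 eV at B3LYP-D3(BJ)/def2-SVP and the LUMO of partner A at 1.4 eV at B3LYP-D3(BJ)/def2-SVP. Partner B offers the HOMO of partner B at -6.6 eV at B3LYP-D3(BJ)/def2-SVP and the LUMO of partner B at -0.6 eV at B3LYP-D3(BJ)/def2-SVP. The gap from the HOMO of partner A to the LUMO of partner B at B3LYP-D3(BJ)/def2-SVP, 6.7 eV, is smaller than the gap from the HOMO of partner B to the LUMO of partner A at B3LYP-D3(BJ)/def2-SVP, 8.0 eV.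

The climb itself divides into what the partners pay to deform and what their contact returns. The electronic distortion energy of partner B at B3LYP-D3(BJ)/def2-SVP in the gas phase, 18.2 kcal/mol, is smaller than that of partner A, 51.3 kcal/mol. Against this stands an electronic interaction energy of -46.9 kcal/mol between the two distorted partners at the transition state at B3LYP-D3(BJ)/def2-SVP in the gas phase. The 51.3 kcal/mol of electronic energy to distort partner A, the 18.2 kcal/mol of electronic energy to distort partner B and the electronic interaction energy of -46.9 kcal/mol between them add up to the barrier of 22.6 kcal/mol in electronic energy above the separated molecules at B3LYP-D3(BJ)/def2-SVP in the gas phase.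

The final answer to the question is a 30.6 kcal/mol barrier in electronic energy above the separated molecules at ωB97M-V/def2-TZVP//B3LYP-D3(BJ)/def2-SVP in the gas phase. The blind forecast of 39.0 kcal/mol for the barrier in electronic energy above the separated molecules at ωB97M-V/def2-TZVP//B3LYP-D3(BJ)/def2-SVP in the gas phase proved 8.4 kcal/mol too high.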